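`C/[C:8]([CH3:3])=[C:1](\c1ccc(Cl)cc1)[CH:4]=[O:9]`

Let us start with what sits where on the board. C1 carries the chlorophenyl ring and the aldehyde carbon C4, and C4 bears the oxygen O9. C1 is double-bonded to C8, and C8 carries two methyl groups, one of which is C3. Here is the step as drawn: `C/[C:8]([CH3:3])=[C:1](\c1ccc(Cl)cc1)[CH:4]=[O:9]>>C[C:8](=[CH2:3])/[C:1](c1ccc(Cl)cc1)=[CH:4]\[OH:9]`. As drawn, from left to right, this step is a [1,5] sigmatropic shift of hydrogen from a methyl group, cis to the carbonyl group, to the oxygen of an enone or enal, giving a dienol.

We read across the arrow. The H3-C3 bond breaks and the H3-O9 bond forms. C3-C8 rises to a double bond and C1-C4 rises to a double bond, while C8-C1 drops to a single bond and C4-O9 drops to a single bond.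

How high should this climb be? The forecaster reasoned that the hydrogen should cross in one concerted move through a cyclic transition state. The forecaster mistakenly judged the carbon-hydrogen bond at C3 to be unactivated, when in fact that bond is allylic. It expected the aryl ring to twist out of conjugation on the way, which would add to the cost. And where should the step end? The forecaster reasoned that an enol should lie above its carbonyl partner. It expected the extended conjugation of the dienol with the aryl ring to make up part of that gap, and it thought the product would still lie above the reactant.

Before any number, we fix our terms: the level is ωB97M-V/def2-TZVP//B3LYP-D3(BJ)/def2-SVP in the gas phase, the energies are given in electronic energy and a barrier is counted from the reactant at its lowest located minimum, unless something else is named. For the saddle point we write down a barrier that comes to 28.7 kcal/mol in electronic energy above the reactant at its lowest located minimum at ωB97M-V/def2-TZVP//B3LYP-D3(BJ)/def2-SVP in the gas phase. The blind forecast of 34.0 kcal/mol for the barrier in electronic energy above the reactant at its lowest located minimum at ωB97M-V/def2-TZVP//B3LYP-D3(BJ)/def2-SVP in the gas phase proved 5.3 kcal/mol too high.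

Now we walk through the kinds of energy at this one saddle point. With zero-point energy we have a barrier that comes to 26.2 kcal/mol in electronic energy with zero-point energy above the reactant at its lowest located minimum at ωB97M-V/def2-TZVP//B3LYP-D3(BJ)/def2-SVP in the gas phase. The enthalpy of activation is the heat content of the saddle point minus that of the reactant, with vibrational, rotational and translational energy included at the chosen temperature. For enthalpy the calculation gives a barrier that comes to 25.5 kcal/mol in enthalpy above the reactant at its lowest located minimum at ωB97M-V/def2-TZVP//B3LYP-D3(BJ)/def2-SVP in the gas phase. Free energy is the next line on the board, with a barrier that comes to 27.2 kcal/mol in free energy (harmonic, 1 atm) above the reactant at its lowest located minimum at ωB97M-V/def2-TZVP//B3LYP-D3(BJ)/def2-SVP in the gas phase. The low modes get their own treatment in a barrier that comes to 27.0 kcal/mol in free energy (low modes after Grimme, 1 atm) above the reactant at its lowest located minimum at ωB97M-V/def2-TZVP//B3LYP-D3(BJ)/def2-SVP in the gas phase. The other standard state leaves us with a barrier that comes to 27.2 kcal/mol in free energy (harmonic, 1 M) above the reactant at its lowest located minimum at ωB97M-V/def2-TZVP//B3LYP-D3(BJ)/def2-SVP in the gas phase and a barrier that comes to 27.0 kcal/mol in free energy (low modes after Grimme, 1 M) above the reactant at its lowest located minimum at ωB97M-V/def2-TZVP//B3LYP-D3(BJ)/def2-SVP in the gas phase.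

Next we keep the geometries and change the electronic method. The barrier in electronic energy above the reactant at its lowest located minimum in the gas phase, always with the saddle point and the minima on both sides as optimised at B3LYP-D3(BJ)/def2-SVP, comes to 25.5 kcal/mol at B3LYP-D3(BJ)/def2-SVP, 23.8 kcal/mol at PBE0-D3(BJ)/def2-SVP, 24.3 kcal/mol at PBE0-D3(BJ)/def2-TZVP, 27.7 kcal/mol at ωB97X-D/def2-SVP and 28.7 kcal/mol at ωB97M-V/def2-TZVP. Measured from the functional that made the geometries, in electronic energy in the gas phase, the change from B3LYP-D3(BJ)/def2-SVP to PBE0-D3(BJ)/def2-SVP//B3LYP-D3(BJ)/def2-SVP lowers the barrier, counted from the reactant at its lowest located minimum, by 1.7 kcal/mol. Likewise, in electronic energy in the gas phase, the change from B3LYP-D3(BJ)/def2-SVP to PBE0-D3(BJ)/def2-TZVP//B3LYP-D3(BJ)/def2-SVP lowers the barrier, counted from the reactant at its lowest located minimum, by 1.2 kcal/mol. In the other direction, in electronic energy in the gas phase, the change from B3LYP-D3(BJ)/def2-SVP to ωB97X-D/def2-SVP//B3LYP-D3(BJ)/def2-SVP raises the barrier, counted from the reactant at its lowest located minimum, by 2.2 kcal/mol.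

Last we bring in the continuum solvent models. We begin with this entry: at B3LYP-D3(BJ)/def2-SVP, in electronic energy, a conductor-like polarizable continuum model of acetonitrile in place of the gas phase moves the barrier, counted from the reactant at its lowest located minimum, by 0.7 kcal/mol: the two values count as about the same. Beside it, at B3LYP-D3(BJ)/def2-SVP, in electronic energy, the SMD (solvation model based on density) continuum model of acetonitrile in place of the gas phase moves the barrier, counted from the reactant at its lowest located minimum, by 0.6 kcal/mol: the two values count as about the same. Then, at B3LYP-D3(BJ)/def2-SVP, in electronic energy, a conductor-like polarizable continuum model of toluene in place of the gas phase moves the barrier, counted from the reactant at its lowest located minimum, by 0.4 kcal/mol: the two values count as about the same. To close the row, at B3LYP-D3(BJ)/def2-SVP, in electronic energy, the SMD (solvation model based on density) continuum model of toluene in place of the gas phase moves the barrier, counted from the reactant at its lowest located minimum, by 0.5 kcal/mol: the two values count as about the same.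

Where does the step lead? On the balance between the two ends, the blind forecast of 7.0 kcal/mol for the reaction energy in electronic energy between the reactant and the product, each at its lowest located minimum at ωB97M-V/def2-TZVP//B3LYP-D3(BJ)/def2-SVP in the gas phase proved 0.1 kcal/mol too high, which counts as a hit. We find a 6.9 kcal/mol reaction energy in electronic energy between the reactant and the product, each at its lowest located minimum at ωB97M-V/def2-TZVP//B3LYP-D3(BJ)/def2-SVP in the gas phase. We also have a 6.9 kcal/mol reaction energy in electronic energy between the minima at the two ends of the path at ωB97M-V/def2-TZVP//B3LYP-D3(BJ)/def2-SVP in the gas phase. We note an 8.1 kcal/mol reaction energy in electronic energy between the minima at the two ends of the path at B3LYP-D3(BJ)/def2-SVP in the gas phase.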